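The forecaster saw the two drawn structures, the list of bonds that change, and the kind of number that was asked for. It saw no energy, no distance and no bond order from the calculation.

What stands on the page? The whole change is `C/[N:6]=[NH+:1]/[CH2-:3].N/[CH:5]=[CH:2]\N>>C[N:6]1[CH:2](N)[CH:5](N)[CH2:3][NH:1]1`. To name the molecules, partner A is `[CH2-:3]/[NH+:1]=[N:6]/C`, which bears N1, C3 and N6, and partner B is `N/[CH:5]=[CH:2]\N`, which bears C2 and C5. In partner A the three atoms C3, N1 and N6 lie in a row, with a formal negative charge on C3, a formal positive charge on N1 and a methyl group on N6. In partner B each of the two alkene carbons carries an amino group. Two new bonds are needed: C5-C3 forms and C2-N6 forms. The reacting atoms then make a ring of five, and the product is `CN1NCC(N)C1N`.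

Which of the two new bonds did the forecaster picture as the shorter one at the saddle point? The forecaster reasoned that the amino groups would let the alkene push electron density into the three-atom partner. It thought that the accepting orbital there should have its largest lobe on the carbon end. The forecaster concluded that the carbon-carbon contact should be the tighter one, and that the carbon-nitrogen contact should stay longer. It argued that the amino group on C2 could support some positive character there, which should add to the imbalance.

Where on the path did it place the saddle point? The forecaster reasoned that two pi bonds would be traded for two sigma bonds and that the charge separation would vanish. It expected a strong release of energy from that, and it expected a saddle point close to the reactants with long forming bonds.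

How high did it put the climb? The forecaster thought that ring closures of this kind should have low barriers and that the amino groups should keep this one low. It assumed that contacts between the amino groups and the other partner would stabilise the starting complex, so the barrier counted from that complex should come out somewhat raised.

Now the geometry. The calculation gives 2.27 Å for C5-C3 and 2.22 Å for C2-N6 at the transition state. At the other end it gives a C5-C3 distance of 1.55 Å at the product end of the path and a C2-N6 distance of 1.47 Å.

How far have the bonds changed there? A word on definitions is due: the charges are IAO charges and the bond orders are of Wiberg's kind, in the IAO basis, at B3LYP-D3(BJ)/def2-SVP. By these measures, the bond order of C5-C3 at the transition state, 0.34, and that of C2-N6, 0.33, are about the same. The calculation adds that the two forming bonds have made 34% of their change in bond order on average at the transition state, and it gives a synchronicity of 0.98 at the transition state. As for the course of events, along the path the bonds change in one stage.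

What do the orbitals and charges say? According to the calculation, the gap from the HOMO of partner A to the LUMO of partner B at B3LYP-D3(BJ)/def2-SVP, 6.3 eV, is larger than the gap from the HOMO of partner B to the LUMO of partner A at B3LYP-D3(BJ)/def2-SVP, 4.7 eV. It also finds a net charge of 0.00 e on partner A at the transition state.

Then the energies, with their convention: energies are given in electronic energy at ωB97M-V/def2-TZVP//B3LYP-D3(BJ)/def2-SVP in the gas phase, unless something else is named, and a barrier is counted from the complex of the two partners. The calculation gives a barrier of 16.1 kcal/mol in electronic energy above the complex of the two partners at ωB97M-V/def2-TZVP//B3LYP-D3(BJ)/def2-SVP in the gas phase. For the whole step it gives a reaction energy of -45.3 kcal/mol in electronic energy between the minima at the two ends of the path at ωB97M-V/def2-TZVP//B3LYP-D3(BJ)/def2-SVP in the gas phase.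

The verdicts come item by item. On the position of the saddle point: the blind forecast that the transition state would be early holds: the saddle point is early. On the carbon-carbon contact: the blind forecast of 2.15 Å for C5-C3 at the transition state came out 0.12 Å too short, which counts as a hit. On the carbon-nitrogen contact: the forecast of 2.40 Å for C2-N6 came out 0.18 Å too long. On the height of the climb: the blind forecast of 14.0 kcal/mol for the barrier in electronic energy above the complex of the two partners at ωB97M-V/def2-TZVP//B3LYP-D3(BJ)/def2-SVP in the gas phase came out 2.1 kcal/mol too low.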